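At the reactant end of the path two separate molecules lie side by side: `C/[N+:3]([O-:2])=[CH:8]/c1ccc(Cl)cc1`, in which the positively charged nitrogen N3 carries the negatively charged oxygen O2, a methyl group and a double bond to C8, and `C1[CH:5]=[CH:9]1`, a ring of three carbon atoms whose double bond joins C5 and C9. C8 also bears the chlorophenyl group. The product is `C[N:3]1[O:2][C@H:9]2C[C@H:5]2[C@H:8]1c1ccc(Cl)cc1`. Reading the two sides against each other gives the bookkeeping. Two bonds form, C8-C5 and O2-C9, and with them a ring of five atoms closes onto the small carbon ring, which remains intact. The bond C8-N3 drops to a single bond, and so does C5-C9. The formal charges on N3 and O2 are gone in the product. The reacting atoms O2, N3, C8, C5 and C9 form a ring of five atoms at the transition state, and the arrangement treated here is the exo one.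

The drawn structures leave several matters open. How far apart do the ends of the two partners stand where the bond changes set in, and what is the energy there? Where along the path does the transition state lie, and how high is it? Do the carbon-carbon bond and the oxygen-carbon bond develop one after the other, or side by side?

Two conventions are needed for what comes next. On the energies, the level is B3LYP-D3(BJ)/def2-SVP in the gas phase and the energies are given in electronic energy, unless something else is named; a barrier is counted from the complex of the two partners. On the bonding, by bond order is meant the Wiberg bond order in the IAO basis, by charge the IAO charge.

The place to look at the beginning of the stretch is the pair of gaps between the partners, from C8 across to C5 and from O2 across to C9. In the calculation, 2% into the stretch of the path in which the bonds change, the electronic energy at B3LYP-D3(BJ)/def2-SVP in the gas phase stands at 5.1 kcal/mol above the complex of the two partners; C8-C5 is 2.77 Å long (bond order 0.05), O2-C9 is 2.53 Å long (0.07).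

The next thing to settle is the position and height of the top of the profile. On the position, the transition state comes at 40% of the stretch of the path in which the bonds change. The top of the path corresponds to a barrier of 11.3 kcal/mol in electronic energy above the complex of the two partners at B3LYP-D3(BJ)/def2-SVP in the gas phase. A single-point evaluation on the same geometries yields a barrier of 14.2 kcal/mol in electronic energy above the complex of the two partners at ωB97M-V/def2-TZVP//B3LYP-D3(BJ)/def2-SVP in the gas phase.

Beyond the saddle point the same two contacts remain the ones to watch, now with attention to the bond orders beside the lengths, which allow the two new bonds to be set against each other at a common point. The computed path shows that 51% into the stretch of the path in which the bonds change, the electronic energy at B3LYP-D3(BJ)/def2-SVP in the gas phase stands at 9.5 kcal/mol above the complex of the two partners; C8-C5 is 2.20 Å long (bond order 0.43), O2-C9 is 2.01 Å long (0.45).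

What remains is the question of sequence, which a review of a cycloaddition of this type has to address explicitly, and which can only be judged over the whole stretch and not from any single geometry. On this matter the analysis of the bond orders is plain: along the path O2-C9 and C8-C5 change together.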